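In `COC(=O)c1ccc([C:6]2=[CH:1][C@@H:2]([SiH3:7])[CH:4]=[CH:8]2)cc1>>COC(=O)c1ccc([C:6]2=[CH:8][C@H:4]([SiH3:7])[CH:2]=[CH:1]2)cc1`, Si7-C4 forms and Si7-C2 breaks. Si7 is the silicon atom of a silyl group, and it keeps its three hydrogens on both sides of the arrow. C2 and C4 are directly bonded neighbours, so the group passes to the adjacent carbon of the ring. Both structures contain a five-membered carbon ring with two double bonds, a cyclopentadiene ring, with an aryl ring attached to it. Going round the ring of the reactant, the atoms are C6, C1, C2, C4 and C8. C6 carries the aryl ring, which bears a methyl ester group para to C6. C6-C1 and C4-C8 are the double bonds as drawn, and C2 is the one ring atom with only single bonds; it holds Si7 and one hydrogen. The remaining bond changes can be read from the valences, since each carbon keeps four bonds. C4 takes up Si7 beside its hydrogen, C2 and C8, so C4-C8 drops to a single bond. C2 gives up Si7 and keeps its hydrogen, C4 and C1, so C2-C1 rises to a double bond. C1 then has a double bond to C2, so C6-C1 drops to a single bond. C6 still carries the aryl ring and C1, and C8 has its hydrogen and C4, so C8-C6 rises to a double bond. Read without labels, reactant and product have the same connectivity: in each, one ring carbon separates the carbon that bears the silyl group from the carbon that carries the aryl ring. The stereocentre marks are opposite, so the product is the mirror image of the reactant. How high is the saddle point that separates these two mirror-image structures? Each number in a solvent rests on single points at the gas-phase geometries, in electronic energy at B3LYP-D3(BJ)/def2-SVP, and is set against the gas phase; the barrier is counted from the minimum at the reactant end of the path; up to 0.5 kcal/mol counts as about the same. The calculation gives a barrier of 14.2 kcal/mol in the gas phase. The conductor-like model lowers the barrier by 0.4 kcal/mol in acetonitrile and lowers it by 0.2 kcal/mol in toluene: both count as about the same as in the gas phase. SMD lowers the barrier by 0.3 kcal/mol in acetonitrile and lowers it by 0.1 kcal/mol in toluene: both count as about the same as in the gas phase. For each solvent the two continuum models, the conductor-like one and SMD, give barriers within 0.5 kcal/mol of each other. Charges are IAO charges. The labelled atoms are the silicon atom Si7 and the ring carbons C1, C2, C4, C6 and C8; at them Si7-C4 forms, Si7-C2 breaks, C2-C1 rises to a double bond, C8-C6 rises to a double bond, C4-C8 drops to a single bond and C6-C1 drops to a single bond. The labelled atoms bear about as much charge, whatever its sign, at the transition state as at the reactant end of the path. In every 100 steps computed alike whose labelled atoms bear about as much charge, signs aside, at the transition state, acetonitrile in the conductor-like model lowers the barrier in 46, raises it in 18 and leaves it about the same in 36: this step belongs to the 36 with about the same barrier; in SMD acetonitrile leaves this step's barrier about the same.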